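Start with the two bonds in `COc1cccc([C:1](=[O:3])/[CH:8]=[C:4](/C)[O:6][SiH3:2])c1>>COc1cccc(/[C:1]([O:3][SiH3:2])=[CH:8]/[C:4](C)=[O:6])c1`: O3-Si2 has to form and O6-Si2 has to break. As drawn, from left to right, this step is a 1,5-shift of a silyl group between the two oxygens of a silyl enol ether of a 1,3-dicarbonyl compound.

What does that ask of the atoms in between? Read along the chain. Si2 stands on O6, and O6 on C4. C4 carries the methyl group and a double bond to C8. C8 is joined to C1, and C1 carries a double bond to O3 and a benzene ring with a methoxy group at the meta position. Count the atoms on the way from O6 to O3: three carbons lie between the two oxygens. Now look at the right-hand side. C1-C8 rises to a double bond, C8-C4 drops to a single bond, C4-O6 rises to a double bond, and O3-C1 drops to a single bond. Nothing enters and nothing leaves: the two sides are isomers.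

The drawing tells you which bonds change, but it gives you no energy. Where does the energy come from, then? The saddle point and the minima on both sides were optimised at B3LYP-D3(BJ)/def2-SVP, and every other level you meet here is a single point on those geometries. Two questions stand open. How high is the barrier of this step? And how far does that number differ from level to level? What follows is electronic energy at B3LYP-D3(BJ)/def2-SVP in the gas phase wherever nothing else is named, with each barrier counted from the reactant at its lowest located minimum.

You take the shifts before the barriers themselves. Begin with a change of basis set alone. Going from B3LYP-D3(BJ)/def2-SVP to B3LYP-D3(BJ)/def2-TZVP//B3LYP-D3(BJ)/def2-SVP, in electronic energy in the gas phase, moves the barrier, counted from the reactant at its lowest located minimum, by 0.2 kcal/mol, which counts as about the same. Next comes another functional, with that same basis set. Going from B3LYP-D3(BJ)/def2-SVP to ωB97M-V/def2-TZVP//B3LYP-D3(BJ)/def2-SVP, in electronic energy in the gas phase, moves the barrier, counted from the reactant at its lowest located minimum, by 0.2 kcal/mol, which counts as about the same. The third case changes functional and basis set at once. Going from B3LYP-D3(BJ)/def2-SVP to ωB97X-D/6-311+G(d,p)//B3LYP-D3(BJ)/def2-SVP, in electronic energy in the gas phase, raises the barrier, counted from the reactant at its lowest located minimum, by 1.3 kcal/mol.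

And the barriers themselves? With the saddle point and the minima on both sides kept as optimised at B3LYP-D3(BJ)/def2-SVP, the barrier in electronic energy above the reactant at its lowest located minimum in the gas phase comes to 4.3 kcal/mol at B3LYP-D3(BJ)/def2-SVP, 4.5 kcal/mol at B3LYP-D3(BJ)/def2-TZVP, 4.5 kcal/mol at ωB97M-V/def2-TZVP and 5.6 kcal/mol at ωB97X-D/6-311+G(d,p).

Now the reaction energies, taken between the two sides as drawn. The step carries a reaction energy of 0.6 kcal/mol in electronic energy between the separate, relaxed molecules of the two sides at B3LYP-D3(BJ)/def2-SVP in the gas phase. With the basis set changed, it carries a reaction energy of 0.3 kcal/mol in electronic energy between the separate, relaxed molecules of the two sides at B3LYP-D3(BJ)/def2-TZVP//B3LYP-D3(BJ)/def2-SVP in the gas phase. Another functional on that basis set gives a reaction energy of 0.5 kcal/mol in electronic energy between the separate, relaxed molecules of the two sides at ωB97M-V/def2-TZVP//B3LYP-D3(BJ)/def2-SVP in the gas phase. The remaining case gives a reaction energy of 0.5 kcal/mol in electronic energy between the separate, relaxed molecules of the two sides at ωB97X-D/6-311+G(d,p)//B3LYP-D3(BJ)/def2-SVP in the gas phase.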